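How high is the barrier for this step, `O=[C:5]1[CH2:7][CH:6]=[CH:8][C@H:1](c2ccc(C(F)(F)F)cc2)[O:4]1>>O=[C:5]=[O:4].FC(F)(F)c1ccc(/[CH:1]=[CH:8]\[CH:6]=[CH2:7])cc1`, and which bonds change in it?

Start with what sits on the reacting atoms. C1 carries one hydrogen and the aryl group, a phenyl ring with a trifluoromethyl group in the para position, and it is also bonded to the ring oxygen O4. That trifluoromethyl group stands outside the list of changing bonds. C5 is the carbonyl carbon: it holds the unlabelled carbonyl oxygen and is bonded to O4 and to C7, so O4 and C5 are the ester link of a lactone. C7 is a methylene group, and it joins C5 to the alkene carbon C6. C6 is double-bonded to C8, and C8 is bonded to C1. Walk round from C1 through O4, C5, C7, C6 and C8 and you are back at C1: a six-membered ring, each of its atoms labelled.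

Now compare the two sides. On the right stand carbon dioxide, `O=[C:5]=[O:4]`, and the diene `[CH2:7]=[CH:6]/[CH:8]=[CH:1]\c1ccc(C(F)(F)F)cc1`. Carbon dioxide contains C5, O4 and the carbonyl oxygen, so the ring has to let go of that unit at two places: C7-C5 breaks and C1-O4 breaks. No new sigma bond appears, and one ring becomes two molecules. In the departing unit, O4-C5 rises to a double bond. The four remaining ring carbons make up the chain of the diene, with a methylene end at C7 and the aryl group at C1. In that chain, C7-C6 rises to a double bond, C8-C1 rises to a double bond, and C6-C8 drops to a single bond. The diene is drawn with the aryl group and C6 cis across C8-C1. Count the ring bonds and you will find that all six of them change.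

That leaves the height of the barrier.

Each number in a solvent rests on single points at the gas-phase geometries, in electronic energy at B3LYP-D3(BJ)/def2-SVP, and is set against the gas phase; the barrier is counted from the minimum at the reactant end of the path; up to 0.5 kcal/mol counts as about the same. For this ring opening the calculation finds a barrier of 38.0 kcal/mol in the gas phase. In the conductor-like model acetonitrile lowers the barrier by 2.4 kcal/mol and toluene lowers it by 1.2 kcal/mol. In SMD acetonitrile lowers the barrier by 1.6 kcal/mol and toluene lowers it by 0.5 kcal/mol: the second counts as about the same as in the gas phase. The two continuum models part most for acetonitrile: SMD gives a barrier 0.8 kcal/mol higher than the conductor-like model. The charges are IAO charges. The labelled atoms are the six ring atoms as drawn, C1, O4, C5, C7, C6 and C8: at them C7-C5 and C1-O4 break, O4-C5, C7-C6 and C8-C1 rise to a double bond, and C6-C8 drops to a single bond. The labelled atoms bear about as much charge, whatever its sign, at the transition state as at the reactant end of the path. In every 100 steps computed alike whose labelled atoms bear about as much charge, signs aside, at the transition state, acetonitrile in the conductor-like model lowers the barrier in 51, raises it in 16 and leaves it about the same in 33: this step belongs to the 51 with the lower barrier; in SMD acetonitrile lowers this step's barrier. This step's gas-phase barrier is better taken from ωB97M-V/def2-TZVP, which on the same geometries gives 45.9 kcal/mol.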